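In `c1ccc(CS[C:9]([O:1][CH2:8][CH:6]=[CH2:5])=[S:2])cc1` the central carbon C9 carries three groups: O1 by a single bond, S2 by a double bond, and a further sulfur atom that bears a benzyl group. O1 bears an allyl group through its methylene carbon C8; C8 is bonded to the methine carbon C6, and C6 is doubly bonded to the terminal methylene carbon C5. S2 carries nothing beyond C9. The product is `c1ccc(CS[C:9](=[O:1])[S:2][CH2:5][CH:6]=[CH2:8])cc1`. The step drawn here, read from left to right, is a concerted [3,3] rearrangement of an O-allylic thiono compound to the S-allylic thiolo compound. The S2-C5 bond forms, and S2 now bears the allyl group through C5, while S2-C9 drops to a single bond. The O1-C8 bond breaks, leaving O1 bonded to C9 alone; C9-O1 rises to a double bond, and C9 is now a carbonyl carbon flanked by two sulfur atoms. Within the allyl group, C6-C5 drops to a single bond and C8-C6 rises to a double bond, with C8 as the new terminal methylene carbon. Geometries from B3LYP-D3(BJ)/def2-SVP; on them electronic energies in the gas phase, barriers from the reactant at its lowest located minimum. From M06-2X/def2-TZVP to ωB97M-V/def2-TZVP this step's barrier goes from 29.7 kcal/mol to 28.5 kcal/mol: by -1.2 kcal/mol. The class's own record, 201 steps computed alike: a median move of -1.1 kcal/mol, eight of ten from -1.5 kcal/mol to -0.6 kcal/mol: this step lies inside that span. For a next step computed alike expect the barrier at ωB97M-V/def2-TZVP within 0.5 kcal/mol of its barrier at M06-2X/def2-TZVP plus the class's median: the sum lay that near in eight of ten or more of the steps counted. If nothing is added, this step's barrier at M06-2X/def2-TZVP is 1.2 kcal/mol off the one at ωB97M-V/def2-TZVP; with the median added the sum reads 28.6 kcal/mol and misses by 0.1 kcal/mol: within the allowance. The 201 steps counted include this step.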